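`c1(Cl)cc(ccc1F)Nc1c2cc(NC(=O)/C=C/[CH2:4][N:1]3[CH2:5][CH2:9][C:2]([CH2:3][CH2:8]3)([F:6])[F:7])sc2ncn1`

This molecule holds a piperidine ring, a thiophene fused to a pyrimidine, and a benzene ring carrying chlorine and fluorine. An unsaturated amide chain runs from N1 of the piperidine to the thiophene, and a single nitrogen links the pyrimidine to the benzene ring. `c1(Cl)cc(ccc1F)Nc1c2cc(NC(=O)/C=C/[CH2:4][N:1]3[CH2:5][CH2:9][C:2]([CH2:3][CH2:8]3)([F:6])[F:7])sc2ncn1` You asked what the piperidine at the end of that chain does and what the motion takes. What happens here is a piperidine ring moving out of its chair. Read the moving part off the drawing: C8-C3-C2-C9-C5-N1 traces the ring, N1 bonds back to C8, and C2 stands opposite N1. F6 on C2 is equatorial, F7 on C2 is axial and C4 on N1 is axial in the starting chair. A neural network potential named OrbMol v2 gave both geometries and energies.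

The forecaster, shown only the drawing and the motion, first set the amide and the fused heteroaromatic unit aside as too far away to matter beyond small adjustments of the chain. It judged that the start was not the best chair, with C4 rubbing against the axial hydrogens on C3 and C9, and reasoned that twisting the ring relieved part of that contact, bringing the end point nearer the start than in a plain ring. The fluorines on C2 looked cheap in steric terms, fluorine being small, yet the forecaster allowed that the widened angle at that carbon and the shorter bonds around it altered the torsional strain a little. It also thought the polar bonds to fluorine disliked eclipsing near the top, which offset the softer torsions around N1, where flattening came easily. Beginning from the barrier of a plain chair-to-twist step, it took off a share for the axial strain already released at the top. It ended with the twist-boat placed somewhat above the start, the chain on N1 pseudo-equatorial and the fluorines staggered as far as the ring allowed.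

Now the calculation. The path starts from this chair, which need not be the lower one. The potential imitates ωB97M-V in def2-TZVPD. The two minima are a chair and a boat-like form. Barriers start from the starting minimum, in gas-phase electronic energy. On the way over, the ring crosses a 9.4 kcal/mol barrier. The barrier is that of a single starting conformer. On the barrier the forecaster named 9.0 kcal/mol, which is 0.4 kcal/mol too low. The step ends 5.6 kcal/mol above its start. The boat-like form then faces 3.8 kcal/mol for the reverse step. On the end minus the start the forecaster named 3.5 kcal/mol, which is 2.1 kcal/mol too low.

For the shape, take the ring atoms as a set. The total pucker of the ring is 0.54 Å in the chair, 0.54 Å in the transition structure and 0.71 Å in the boat-like form. Then turn to the second gauge. The sum of the three bond angles at N1 reads 337° at the transition state, against about 340° in the chair and about 340° in the boat-like form. The inverted chair lies beyond this step and was not calculated.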